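In `COC(=O)[C:9]1=[C:1](OC(C)C)[CH2:4][S:2](=O)(=O)[CH2:6]1>>COC(=O)[C:9]([C:1](OC(C)C)=[CH2:4])=[CH2:6].O=[S:2]=O`, a methyl ester group sits on C9 and an isopropoxy group on C1, the two carbons of the ring double bond of the reactant. As drawn, from left to right, this step is a cheletropic loss of sulfur dioxide from a 3-sulfolene to a diene. The reactant, `COC(=O)[C:9]1=[C:1](OC(C)C)[CH2:4][S:2](=O)(=O)[CH2:6]1`, is a five-membered ring of four carbon atoms and one sulfur atom. S2 carries two oxygen atoms, each drawn with a double bond, and stands between the methylene carbons C4 and C6. C4 is bonded to C1, on the side of the isopropoxy group, and C6 is bonded to C9, on the side of the ester group. C4-S2 breaks and C6-S2 breaks, which opens the ring at S2. C4-C1 rises to a double bond. C9-C6 rises to a double bond. C1-C9 drops to a single bond. One product, `[CH2:4]=[C:1](OC(C)C)[C:9](=[CH2:6])C(=O)OC`, is an open-chain diene with C1 and C9 as its inner carbons and C4 and C6 as its methylene ends. The other product, `O=[S:2]=O`, is sulfur dioxide, with S2 bonded to its two oxygen atoms alone. On the product side, the carbonyl carbon of the ester group is attached to the C9 end of the new C9-C6 double bond, and the isopropoxy oxygen is attached to the C1 end of the new C4-C1 double bond. Both reaction energies are differences between the separate, relaxed molecules of the two sides, product side less reactant side; a single level serves throughout, B3LYP-D3(BJ)/def2-SVP in the gas phase, for geometries and harmonic frequencies too; throughout this class one molecule becomes two. In electronic energy the reaction energy is 9.9 kcal/mol, with zero-point energy 6.6 kcal/mol: this step's correction comes to -3.3 kcal/mol. Every vibration keeps some energy even at absolute zero, its zero-point energy; where one molecule splits, some of its vibrations turn into translation and rotation of the two parts, which takes from the product side's zero-point energy. Over all 8,144 computed steps in which one molecule becomes two, whatever their class, none larger than 24 non-hydrogen atoms, the median of the corrections is -3.8 kcal/mol and four in five fall between -5.0 kcal/mol and -2.4 kcal/mol; for a step whose class is not counted, that gives: electronic reaction energy less 3.8 kcal/mol, margin 1.4 kcal/mol. Among 493 counted steps of this class the median correction is -3.5 kcal/mol; -3.8 kcal/mol to -3.2 kcal/mol holds four in five; this step lies inside that range. On a further step of the class the estimate of the reaction energy with zero-point energy is its electronic reaction energy less 3.5 kcal/mol, give or take 0.3 kcal/mol, as far as that range reaches from the median; what the margin covers is the correction's spread, not the error of a reaction energy. For this step the coarser estimate is 6.1 kcal/mol, the computed value 6.6 kcal/mol: 0.5 kcal/mol away, inside the coarser rule's margin of 1.4 kcal/mol. The class's rule on this step: 9.9 kcal/mol less 3.5 kcal/mol gives 6.4 kcal/mol, 0.2 kcal/mol from the computed 6.6 kcal/mol, inside the class's margin of 0.3 kcal/mol; the nearer estimate is the class's. With the geometries unchanged, a better level, ωB97M-V/def2-TZVP, gives this step an electronic reaction energy of +18.5 kcal/mol.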